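In `C[SiH:4](C)[CH2:9][C:6](c1ccc(F)cc1)=[O:5]>>C[SiH:4](C)[O:5][C:6](c1ccc(F)cc1)=[CH2:9]`, the bond Si4-O5 has to be made and the bond Si4-C9 has to be broken. The step drawn here, read from left to right, is a 1,3-shift of a silyl group from carbon to oxygen. The reactant, `C[SiH:4](C)[CH2:9][C:6](=[O:5])c1ccc(F)cc1`, is a neutral ketone with no formal charges. Its carbonyl carbon C6 holds a double bond to O5 and two carbon substituents: a para-fluorophenyl ring and the methylene carbon C9. That ring has six carbons, and the fluorine stands on the ring carbon opposite the one joined to C6. C9 bears two hydrogens and stands between C6 and the silicon atom Si4. Si4 bears two methyl groups, one hydrogen and C9. O5 is bonded to C6 alone, so the silicon and the oxygen of the reactant lie at the two ends of the chain Si4, C9, C6, O5, with no bond between them. The product, `[CH2:9]=[C:6]([O:5][SiH:4](C)C)c1ccc(F)cc1`, is a silyl enol ether and an isomer of the reactant. Si4-O5 is its new single bond, C9-C6 rises to a double bond, and C6-O5 drops to a single bond. C9 is now a terminal methylene end that bears its two hydrogens and is double-bonded to C6. C6 bears O5, C9 and the para-fluorophenyl ring, and O5 bears C6 and Si4. Si4 keeps its two methyl groups and its hydrogen. The aromatic ring and its fluorine have no part in any of the bond changes as drawn. Barriers from the reactant at its lowest located minimum, in electronic energy, in the gas phase, on geometries optimised at B3LYP-D3(BJ)/def2-SVP. This step's barrier reads 32.0 kcal/mol at B3LYP/def2-SVP and 33.1 kcal/mol at B3LYP-D3(BJ)/def2-SVP, a move by +1.1 kcal/mol. Over 118 steps of the class, computed alike, that change has a median of +1.0 kcal/mol; its middle eight tenths run from -0.1 kcal/mol to +1.7 kcal/mol: this step lies inside that span. In eight of ten or more of these steps the class's median, added to the barrier at B3LYP/def2-SVP, gave the barrier at B3LYP-D3(BJ)/def2-SVP to within 1.1 kcal/mol: on a next step of the class computed alike allow for that much. For this step too the sum came within the allowance: 33.0 kcal/mol, 0.1 kcal/mol from its barrier at B3LYP-D3(BJ)/def2-SVP; taken as it is, the barrier at B3LYP/def2-SVP misses that at B3LYP-D3(BJ)/def2-SVP by 1.1 kcal/mol; this step is itself among the 118 steps counted.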